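Bonds to make and break in `CC(=O)N(C)[C:6](/[CH:9]=[CH:1]\[CH:7]=[CH2:2])=[C:3]=O>>CC(=O)N(C)[C:6]1=[CH:9][CH:1]=[CH:7][CH2:2][C:3]1=O`: C3-C2 forms, and no bond breaks. C3-C6 drops to a single bond, C9-C1 drops to a single bond and C7-C2 drops to a single bond; C6-C9 rises to a double bond and C1-C7 rises to a double bond. The step drawn here, read from left to right, is a six-electron ring closure of a dienylketene to a cyclohexa-2,4-dienone.

Left side, atom by atom, for my own later reading. Start at the oxygen: it is double-bonded to C3, and C3 is double-bonded to C6, which makes up the ketene unit of the dienylketene. From C6 a single bond runs to C9. C9 is double-bonded to C1, C1 is single-bonded to C7, and C7 is double-bonded to C2, a methylene end. The chain has six carbons in all, and the drawing puts C6 and C7 cis across the double bond C9-C1.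

What the reacting atoms carry: C9, C1 and C7 bear one hydrogen each, and C2 bears two. C3 bears no hydrogen, just its oxygen and its link to C6. C6 bears the one substituent on the chain, a nitrogen that itself carries a methyl group and an acetyl group. That amide nitrogen sits directly on a reacting atom, and it stands one atom away from C3, the ketene carbon that receives the new bond.

Right side: the ends of the chain have met, C3 with C2. Walking round the ring gives C3, C6, C9, C1, C7, C2 and back to C3, six ring atoms as drawn. C3 is now a ring ketone carbon, still double-bonded to its oxygen. C2 is a ring methylene between C3 and C7, with both its hydrogens. C6 still bears the nitrogen with its methyl and acetyl groups, now directly beside the ketone carbon.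

Drawn double bonds on the left: C3-C6, C9-C1, C7-C2. Drawn double bonds inside the ring on the right: C6-C9, C1-C7. No hydrogen changes its carbon anywhere in the step, and the amide group takes no part in the list of changing bonds.

A bond's progress is the share made of its change in Wiberg bond order from end to end of the path; the energies, electronic, in the gas phase, at B3LYP-D3(BJ)/def2-SVP, count from the minimum at the reactant end of the path. 3.2 kcal/mol up to the saddle point, -34.3 kcal/mol from end to end of the path. The saddle point has C3-C2 at 2.33 Å (bond order 0.22). There the forming bond has come 20% of its way; in its class, 94 steps computed alike, the median is 28% and eight of ten lie between 25% and 29%: this step lies under the lower end of that span. Cut in two at their median reaction energy, -28.2 kcal/mol, these steps part so: the more downhill half has its saddle points at a median of 27%, the other half at 28%: in this class the two halves do not part clearly; this step is of the more downhill half. Its class beside two others computed alike, in the order of their median reaction energies; each gives that median and the median of how far the bonds have come at the saddle points: a 1,3-dipolar cycloaddition of a nitrile imine to an alkene, 273 steps: -56.0 kcal/mol, 23%; this step's class, 94 steps: -28.2 kcal/mol, 28%; an electrocyclic ring opening of a cyclobutene, 210 steps: -9.5 kcal/mol, 45%.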